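`[c:2]1([C:5](=[O:3])[N:7]2[CH2:6]Cc3c([C@@H:1]2CC(=O)O)cccc3)c2c([nH]c([cH:4]1)=O)cccc2`

Start with what holds on both sides of the step: every bond stays in place, and the tetrahydroisoquinoline ring, the acetic acid arm on C1 and the aryl group on C5 keep all their connections. Here is the molecule, drawn alike at start and end: `[c:2]1([C:5](=[O:3])[N:7]2[CH2:6]Cc3c([C@@H:1]2CC(=O)O)cccc3)c2c([nH]c([cH:4]1)=O)cccc2`.

Behind both energies and geometries stands the neural network potential OrbMol v2.

The moving part is C5-N7, the bond from the carbonyl carbon C5 to the ring nitrogen N7.

The motion is a rotation about the bond from carbon to nitrogen of a tertiary amide.

Given the drawing, the kind of step and a note on the starting form, and no number, the forecaster reasoned that C5-N7 had to lose its partial double-bond character at the saddle point, with the nitrogen lone pair lying in the carbonyl plane and N7 turning pyramidal. The forecaster took a plain tertiary amide as the yardstick and judged that the aryl group, pushed out of the carbonyl plane by the fused benzo ring beside it, offered little competing conjugation and left the carbonyl open to donation from N7. Crowding around C1 and the bulky acyl group seemed to destabilise the amide somewhat, which the forecaster took to lower the barrier. The starting form looked the more crowded to the forecaster, with branched C1 on the side of the aryl group and unbranched C6 facing O3. In the end form the forecaster saw C1 facing the small O3 and the aryl group facing C6, which relieved strain, while the acid arm could reach O3 and donate a hydrogen bond, a useful gain in the gas phase. The forecaster therefore placed the end below the start, though only by a modest amount, as the start could partly compensate through its own acid contacts. At the transition state the forecaster pictured the moving bond stretching as the nitrogen gave up its donation.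

Gas-phase electronic energy is meant, measured from the starting form, unless said otherwise.

The path crosses a saddle point 18.5 kcal/mol above the start in electronic energy.

The path was traced from one initial conformer.

For the barrier in electronic energy the forecast was 15.0 kcal/mol, 3.5 kcal/mol too low. The calculation also gives 18.6 kcal/mol as the free energy of activation at 298 K and one atmosphere (low modes treated after Grimme).

And what of the far side of the step? The step ends 1.6 kcal/mol above its start in electronic energy. 16.9 kcal/mol in electronic energy for the reverse step completes the ledger. The guess for end minus start in electronic energy, -1.5 kcal/mol, ended up 3.1 kcal/mol too low. The free energy of the step at 298 K comes to 1.3 kcal/mol.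

OrbMol v2 was fitted to ωB97M-V in def2-TZVPD.

How do the atoms move? C6 and C1 trade places: C6 is on the side of O3 in the form it leaves, C1 in the form it reaches. At the saddle point C6 and C1 straddle the carbonyl plane and lean toward O3. The torsion angle O3-C5-N7-C6 reads 68° in the transition state, against about 5° in the form it leaves and about 160° in the form it reaches. At the saddle point the torsion angle O3-C5-N7-C1 comes to -64°; it is about 175° in the form it leaves and about 0° in the form it reaches.

What happens at the axis itself? C5-N7 is 1.36 Å in the form it leaves, 1.43 Å at the transition state and 1.36 Å in the form it reaches. On the axis at the saddle point the forecaster said 1.44 Å, which is 0.01 Å too long. The total of the bond angles around N7 goes from 360° in the form it leaves to about 340° at the saddle point and to 358° in the form it reaches.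

Does the motion stop at C5-N7? The group joined through C5-C2 turns as well. The departure from flat about C5-C2 reads about 15° at the transition state, against about 80° in the form it leaves and about 65° in the form it reaches. C5-C2 stays at 1.51 Å throughout.

Just one of the two paths over the top was computed.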